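The bonds to make in `C[c:1]1[n:4][n:9][cH:10][n:5][n:8]1.CC[C:6]#[C:3]C>>CC[C:6]1=[C:3](C)[C@@:1]2(C)[N:4]=[N:9][C@@H:10]1[N:5]=[N:8]2` are C1-C3 and C10-C6, and none has to be broken outright. In the six-membered ring on the left, C1 carries a methyl group and C10 a hydrogen. In the partner, C3 carries a methyl group and C6 an ethyl group. C3-C6 is drawn triple on the left and double on the right. C1-N4, C1-N8, N9-C10 and N5-C10 each drop to a single bond, while N4-N9 and N8-N5 each rise to a double bond. On the right, C1 and C10 are bridgeheads joined by three bridges of two atoms each.

As drawn, from left to right, this step is a Diels-Alder reaction of an azine with an alkyne.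

The saddle point of this step and the minima on both sides were optimised at B3LYP-D3(BJ)/def2-SVP in the gas phase, and each of the other levels is a single point on those geometries. How high is the barrier at each level, and what is the reaction energy?

For the energies, unless the sentence names something else, read every energy as electronic energy at B3LYP-D3(BJ)/def2-SVP in the gas phase and every barrier as measured from the separated molecules. On its home level, the step has a barrier of 14.7 kcal/mol at B3LYP-D3(BJ)/def2-SVP in the gas phase, in electronic energy, above the separated molecules. With one functional kept and the basis set changed, the step shows a barrier of 13.5 kcal/mol at B3LYP-D3(BJ)/6-31G(d)//B3LYP-D3(BJ)/def2-SVP in the gas phase, in electronic energy, above the separated molecules. The next basis set brings a barrier of 17.5 kcal/mol at B3LYP-D3(BJ)/def2-TZVP//B3LYP-D3(BJ)/def2-SVP in the gas phase, in electronic energy, above the separated molecules. Now the second functional: its single points begin with a barrier of 12.3 kcal/mol at PBE0-D3(BJ)/def2-SVP//B3LYP-D3(BJ)/def2-SVP in the gas phase, in electronic energy, above the separated molecules. The remaining level assigns the step a barrier of 14.4 kcal/mol at PBE0-D3(BJ)/def2-TZVP//B3LYP-D3(BJ)/def2-SVP in the gas phase, in electronic energy, above the separated molecules.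

What separates the two ends of the step, the reactants and the bridged product? The calculation arrives at a reaction energy of -37.5 kcal/mol at B3LYP-D3(BJ)/def2-SVP in the gas phase, in electronic energy, between the separate, relaxed molecules of the two sides. In the same order of levels, next stands a reaction energy of -39.7 kcal/mol at B3LYP-D3(BJ)/6-31G(d)//B3LYP-D3(BJ)/def2-SVP in the gas phase, in electronic energy, between the separate, relaxed molecules of the two sides. Then comes a reaction energy of -32.4 kcal/mol at B3LYP-D3(BJ)/def2-TZVP//B3LYP-D3(BJ)/def2-SVP in the gas phase, in electronic energy, between the separate, relaxed molecules of the two sides. The second functional opens with a reaction energy of -46.2 kcal/mol at PBE0-D3(BJ)/def2-SVP//B3LYP-D3(BJ)/def2-SVP in the gas phase, in electronic energy, between the separate, relaxed molecules of the two sides. Its other basis set yields a reaction energy of -42.4 kcal/mol at PBE0-D3(BJ)/def2-TZVP//B3LYP-D3(BJ)/def2-SVP in the gas phase, in electronic energy, between the separate, relaxed molecules of the two sides.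

How large is each shift of the barrier against the level of the geometry, taken in the same order? In electronic energy in the gas phase, the change from B3LYP-D3(BJ)/def2-SVP to B3LYP-D3(BJ)/6-31G(d)//B3LYP-D3(BJ)/def2-SVP lowers the barrier, counted from the separated molecules, by 1.2 kcal/mol. Next, in electronic energy in the gas phase, the change from B3LYP-D3(BJ)/def2-SVP to B3LYP-D3(BJ)/def2-TZVP//B3LYP-D3(BJ)/def2-SVP raises the barrier, counted from the separated molecules, by 2.8 kcal/mol. For the second functional, in electronic energy in the gas phase, the change from B3LYP-D3(BJ)/def2-SVP to PBE0-D3(BJ)/def2-SVP//B3LYP-D3(BJ)/def2-SVP lowers the barrier, counted from the separated molecules, by 2.4 kcal/mol. Finally, in electronic energy in the gas phase, the change from B3LYP-D3(BJ)/def2-SVP to PBE0-D3(BJ)/def2-TZVP//B3LYP-D3(BJ)/def2-SVP moves the barrier, counted from the separated molecules, by 0.3 kcal/mol: the two values count as about the same.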